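`C[C:7](=O)[C@@:2]1(C)[C:1](C)(C)[C@H:9]1C`

C2 of the three-membered carbon ring carries an acetyl group and a methyl group, its neighbour C1 carries two methyl groups, and C9 carries one methyl group and one hydrogen: `C[C:7](=O)[C@@:2]1(C)[C:1](C)(C)[C@H:9]1C>>C[C:7](=O)[C:1](C)(C)/[C:2](C)=[CH:9]\C`.

The steps of its class are taken from two public data sets and computed anew: those in which the same pattern of bonds between the same elements forms, breaks and changes in order.

What is the starting molecule? It is a ketone. C7 is the carbonyl carbon, with its oxygen, a methyl group and C2 as its three neighbours. C1, C2 and C9 make up the ring, and each of them is bonded to the other two. C9 is the one ring carbon with a hydrogen. As drawn, C2 and C9 are stereocentres, while C1, with its two identical methyl groups, is none.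

Where does the acetyl group end up? It leaves C2 for the adjacent ring carbon: C2-C7 breaks and C1-C7 forms. C7 keeps its oxygen and its methyl group. The acetyl group now stands on C1, beside the two methyl groups there, and C1 stays bonded to C2.

What becomes of the ring? C1-C9 breaks, and the product has no ring. C2-C9 rises to a double bond. C2 now bears its methyl group and C1 beside that double bond, and C9 bears its methyl group and its hydrogen. The double bond is drawn with the methyl group on C9 cis to C1, and the product has no stereocentre.

What shape do the atoms with changing bonds take on the way? At the saddle point the reacting atoms C1, C2, C7 and C9 form a ring of four atoms.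

On geometries from B3LYP-D3(BJ)/def2-SVP throughout: electronic energies in the gas phase, with barriers from the minimum at the reactant end of the path.

From B3LYP/def2-SVP to B3LYP-D3(BJ)/def2-SVP this step's barrier goes from 77.3 kcal/mol to 76.6 kcal/mol: by -0.7 kcal/mol. The 413 steps of its class computed alike show -0.5 kcal/mol in the median for that change, eight of ten between -1.3 kcal/mol and +0.1 kcal/mol: this step lies inside that span. Between B3LYP/def2-SVP and B3LYP-D3(BJ)/def2-SVP the class's median move is small, -0.5 kcal/mol: on a next step of this class computed alike it is the allowance that counts: 0.8 kcal/mol around the barrier at B3LYP/def2-SVP with the median added, as in eight of ten or more of these steps. On this step itself 77.3 kcal/mol with the median added gives 76.8 kcal/mol, 0.2 kcal/mol from the 76.6 kcal/mol at B3LYP-D3(BJ)/def2-SVP: within that allowance; without the median added the miss is 0.7 kcal/mol; this step is one of the 413 steps counted.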